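The forecaster reasoned from the polarity of the two molecules. Let us write the step on the board and read it from left to right: `C/[CH:7]=[S+:1]/[O-:5].CC(C)(C)C(=O)[CH:9]=[CH2:2]>>CC(C)(C)C(=O)[C@H:9]1[C@H:7](C)[S:1][O:5][CH2:2]1`. The step drawn here, read from left to right, is a 1,3-dipolar cycloaddition of a sulfine (a thiocarbonyl oxide) to an alkene. Here partner A is `C/[CH:7]=[S+:1]/[O-:5]`, which bears S1, O5 and C7, and partner B is `[CH2:2]=[CH:9]C(=O)C(C)(C)C`, which bears C2 and C9.

We read the drawing slowly. C7 carries a methyl group and a hydrogen, and it is double-bonded to S1. S1 bears the formal positive charge, and O5 on S1 bears the formal negative charge. C9 carries the tert-butyl ketone and is double-bonded to C2, a methylene end. Two bonds form, C7-C9 and O5-C2. C7-S1 and C9-C2 each drop to a single bond, and a ring of five atoms closes through C7, S1, O5, C2 and C9.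

The forecaster reasoned that the ketone polarises the alkene and makes C2 the electrophilic end. It reasoned that O5 should be the nucleophilic end of the sulfine and C7 the electrophilic one. From that matching of charges, one would expect O5-C2 to be the tighter contact and C7-C9 to be the longer one. The forecaster judged the sulfine a weak dipole. It assumed only moderate activation of the alkene by the ketone, and it inferred its barrier from those two judgements. The forecaster pictured the pi bonds partly broken at a central transition state, midway along the path.

Now we turn to the calculation and take the geometry first. The path has a single stage. The optimised structure has a C7-C9 distance of 2.39 Å at the transition state. The forecast of 2.45 Å for C7-C9 is 0.06 Å longer than the calculated value and counts as a hit. At the oxygen end we find an O5-C2 distance of 1.92 Å. The forecast of 2.05 Å for O5-C2 is 0.13 Å longer than the calculated value and counts as a hit. Along the path we then reach a C7-C9 distance of 1.54 Å at the product end of the path and an O5-C2 distance of 1.42 Å.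

The charges are IAO charges and the bond orders are of Wiberg's kind, in the IAO basis, at B3LYP-D3(BJ)/def2-SVP. How far have the bonds come at the saddle point? At that point we have C7-C9 with a bond order of 0.31 at the transition state and O5-C2 with a bond order of 0.45. Beside them stand C7-S1 with a bond order of 1.38, C9-C2 with a bond order of 1.41 and S1-O5 with a bond order of 1.09, the three bonds that the partners bring along. C7-C9 stands at 31% of its change in bond order, and O5-C2 stands at 45% of its change in bond order. On average the two forming bonds stand at 38% of their change in bond order. The calculation also gives a synchronicity of 0.82 at the transition state. The blind forecast that the transition state would be central does not hold: the transition state is early.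

Now the energies: barriers are counted from the complex of the two partners; unless something else is named they are given in electronic energy, in the gas phase, at ωB97M-V/def2-TZVP//B3LYP-D3(BJ)/def2-SVP. This step's numbers are for its exo transition state. Across the whole step the calculation puts a reaction energy of -28.2 kcal/mol in electronic energy between the minima at the two ends of the path at ωB97M-V/def2-TZVP//B3LYP-D3(BJ)/def2-SVP in the gas phase. Next comes the cost of reaching the saddle point, where each partner is bent into shape and the two then meet. The 11.3 kcal/mol of electronic energy to distort partner A, the 11.1 kcal/mol of electronic energy to distort partner B and the electronic interaction energy of -17.0 kcal/mol between them add up to the barrier of 5.4 kcal/mol in electronic energy above the separated molecules at B3LYP-D3(BJ)/def2-SVP in the gas phase. Beside it we set a barrier of 14.2 kcal/mol in electronic energy above the complex of the two partners at B3LYP-D3(BJ)/def2-SVP in the gas phase. Keep basis-set superposition in mind: with a double-zeta basis, partners that sit close use each other's basis functions, so the complex and the saddle point both come out a few kcal/mol too low relative to the separated molecules. A surrounding medium enters next. Going from the gas phase to the SMD (solvation model based on density) continuum model of toluene at B3LYP-D3(BJ)/def2-SVP, in electronic energy, raises the barrier, counted from the separated molecules, by 1.5 kcal/mol. Going from the gas phase to the SMD (solvation model based on density) continuum model of acetonitrile at B3LYP-D3(BJ)/def2-SVP, in electronic energy, raises the barrier, counted from the separated molecules, by 2.1 kcal/mol. We come to the height of the barrier itself, our final question at the board. Here the calculation arrives at a barrier of 22.2 kcal/mol in electronic energy above the complex of the two partners at ωB97M-V/def2-TZVP//B3LYP-D3(BJ)/def2-SVP in the gas phase. The blind forecast of 13.0 kcal/mol for the barrier in electronic energy above the complex of the two partners at ωB97M-V/def2-TZVP//B3LYP-D3(BJ)/def2-SVP in the gas phase lies 9.2 kcal/mol under the calculated value.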